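The question is what exchanging the fluoro group for the 1,3-dioxolan-2-yl group on an aldehyde does to the barrier of its cycloaddition with a methoxy-substituted furan. The two reactions as drawn are `CO[c:7]1[cH:9][cH:3]o[cH:8]1.FC[CH:2]=[O:4]>>CO[C:7]1=[CH:9][C@H:3]2O[C@@H:8]1[C@H:2](CF)[O:4]2` and `CO[c:7]1[cH:9][cH:3]o[cH:8]1.C1COC(C[CH:2]=[O:4])O1>>CO[C:7]1=[CH:9][C@@H:3]2O[C@H:8]1[C@@H:2](CC1OCCO1)[O:4]2`. In the furan `CO[c:7]1[cH:9][cH:3]o[cH:8]1`, the methoxy group sits on C7, which stands between C8 and C9, and the ring oxygen joins C8 to C3. The aldehyde `[O:4]=[CH:2]CF` has its fluorine on the carbon attached to the carbonyl carbon C2, and the aldehyde `[O:4]=[CH:2]CC1OCCO1` has the 1,3-dioxolan-2-yl group on that same carbon. Neither group stands on a reacting atom. Two bonds form in the same step, C8-C2 and C3-O4, while C2-O4 drops to a single bond and C7-C9 rises to a double bond.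

The forecaster reasoned that the methoxy group would push electron density into the furan and that the furan would donate into the carbonyl. It reasoned that anything making the carbonyl more electrophilic should lower the barrier. The forecaster expected the fluorine to do this strongly from its place on the carbon attached to C2. The forecaster expected the oxygens of the other group to withdraw more weakly at their greater distance from C2. It also expected that larger group to add some cost close to the furan. The forecaster concluded that the fluoro member should have the lower barrier, and it guessed how wide the gap should be.

Unless the sentence names something else, read every energy as electronic energy at ωB97M-V/def2-TZVP on geometries from B3LYP-D3(BJ)/def2-SVP in the gas phase and every barrier as measured from the separated molecules. On the order of the two barriers, the blind forecast that the fluoro member would have the lower barrier holds: the barrier in electronic energy above the separated molecules at ωB97M-V/def2-TZVP//B3LYP-D3(BJ)/def2-SVP in the gas phase for the fluoro member, 15.2 kcal/mol, is lower than that for the 1,3-dioxolan-2-yl member, 19.1 kcal/mol. The blind forecast of 2.5 kcal/mol for the gap by which the fluoro member would lie below the other, both barriers taken in electronic energy above the separated molecules at ωB97M-V/def2-TZVP//B3LYP-D3(BJ)/def2-SVP in the gas phase, came out 1.4 kcal/mol too small, which counts as a hit. Put side by side, the barrier in electronic energy above the separated molecules at ωB97M-V/def2-TZVP//B3LYP-D3(BJ)/def2-SVP in the gas phase of the 1,3-dioxolan-2-yl member lies 3.9 kcal/mol above that of the fluoro member.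

Now the two transition states, where by bond order is meant the Wiberg bond order in the IAO basis, by charge the IAO charge, at B3LYP-D3(BJ)/def2-SVP. The changed group stands next to C2. The next bond to ask about is C8-C2, and then C3-O4. At the transition state of the fluoro member, C3-O4 is less advanced than C8-C2, and at the transition state of the 1,3-dioxolan-2-yl member, C3-O4 is less advanced than C8-C2. The two members are about the same in the share of its change in bond order that C8-C2 has made, the share of its change in bond order that C3-O4 has made, the charge on C3, the charge on C2 and the charge on O4, all at the transition state. On the position along the path, the transition state is central in both members. The furan end of the new carbon-carbon bond remains to be read: the charge on C8 at the transition state of the fluoro member, 0.02 e, is more positive than that at the transition state of the 1,3-dioxolan-2-yl member, -0.01 e. At the end of the step, the reaction energy in electronic energy between the separate, relaxed molecules of the two sides at ωB97M-V/def2-TZVP//B3LYP-D3(BJ)/def2-SVP in the gas phase for the 1,3-dioxolan-2-yl member, -6.1 kcal/mol, is higher than that for the fluoro member, -7.9 kcal/mol. Last, for the method that supplied the geometries, the barrier in electronic energy above the separated molecules at B3LYP-D3(BJ)/def2-SVP in the gas phase for the fluoro member, 12.8 kcal/mol, is lower than that for the 1,3-dioxolan-2-yl member, 16.8 kcal/mol.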